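In `CC1(C2CCC2)C[C:1](=[O+:8][O-:6])C1>>CC1(C2CCC2)C[C:1]2(C1)[O:8][O:6]2`, C1-O6 forms and C1-O8 drops to a single bond. Nothing has to break outright, as drawn: O8 stays on C1, and O6 stays on O8. On the left, O8 carries a positive formal charge and O6 a negative one; on the right, both charges are gone, and one carbon and two oxygens make up a new three-membered ring. The product is a spiro compound, and the methyl group and the cyclobutyl group sit on the opposite corner of the four-membered ring, outside the bonds that change. As drawn, from left to right, this step is a closure of a carbonyl oxide to a dioxirane.

What has to be known now? How high is the barrier of this closure? From which starting point is that height counted, and what becomes of it when the method of calculation is changed? A single figure answers none of this until its terms are fixed. Throughout, energies are given in electronic energy at ωB97M-V/def2-TZVP//B3LYP-D3(BJ)/def2-SVP in the gas phase and a barrier is counted from the reactant at its lowest located minimum, unless something else is named. The closure then has to pass a barrier of 18.0 kcal/mol at ωB97M-V/def2-TZVP//B3LYP-D3(BJ)/def2-SVP in the gas phase, in electronic energy, above the reactant at its lowest located minimum.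

Is that the only place to start counting? The path leaving the saddle point ends in a minimum at the reactant end, and this minimum is a starting point of its own. Counted from there, the calculation arrives at a barrier of 18.0 kcal/mol at ωB97M-V/def2-TZVP//B3LYP-D3(BJ)/def2-SVP in the gas phase, in electronic energy, above the minimum at the reactant end of the path.

And the method? Keep the geometries fixed, change only the energy calculation, and ask what each choice returns. One set of structures, the saddle point and the minima on both sides as optimised at B3LYP-D3(BJ)/def2-SVP, gives a barrier in electronic energy above the reactant at its lowest located minimum in the gas phase of 20.3 kcal/mol at B3LYP-D3(BJ)/def2-SVP, 21.2 kcal/mol at M06-2X/6-311+G(d,p), 20.6 kcal/mol at M06-2X/6-31G(d), 20.5 kcal/mol at PBE0-D3(BJ)/def2-TZVP and 18.0 kcal/mol at ωB97M-V/def2-TZVP. Each of these values still has to be held against the level that made the geometries, one comparison at a time. Set against B3LYP-D3(BJ)/def2-SVP, M06-2X/6-311+G(d,p)//B3LYP-D3(BJ)/def2-SVP moves the barrier, counted from the reactant at its lowest located minimum, by 0.9 kcal/mol: the two values count as about the same; both barriers are in electronic energy in the gas phase. Next, set against B3LYP-D3(BJ)/def2-SVP, M06-2X/6-31G(d)//B3LYP-D3(BJ)/def2-SVP moves the barrier, counted from the reactant at its lowest located minimum, by 0.3 kcal/mol: the two values count as about the same; both barriers are in electronic energy in the gas phase. The third comparison runs the same way: set against B3LYP-D3(BJ)/def2-SVP, PBE0-D3(BJ)/def2-TZVP//B3LYP-D3(BJ)/def2-SVP moves the barrier, counted from the reactant at its lowest located minimum, by 0.2 kcal/mol: the two values count as about the same; both barriers are in electronic energy in the gas phase.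

Where does the step lead, once the saddle point is passed? The closure has a reaction energy of -25.4 kcal/mol at ωB97M-V/def2-TZVP//B3LYP-D3(BJ)/def2-SVP in the gas phase, in electronic energy, between the minima at the two ends of the path. The geometry's own level reports a reaction energy of -21.3 kcal/mol at B3LYP-D3(BJ)/def2-SVP in the gas phase, in electronic energy, between the minima at the two ends of the path.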